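At the reactant end of the path stands one molecule, and two leave: `[H]/N=[C:8](\[CH3:3])[C:6](C)(N)[C:7](=O)O>>C[C:6](N)=[C:8]=N.O=[C:7](O)[CH3:3]`.

In the reactant, C8 is the imine carbon. It carries the imine nitrogen, the methyl group C3 and a bond to C6. C6 carries four groups: C8, a second methyl group, an amino group and the carboxylic acid group whose carbon is C7. Reading across to the products, `[CH3:3][C:7](=O)O` holds C3 on C7, so the methyl group has changed its carbon partner and the acid group has left C6. The other product, `C[C:6](N)=[C:8]=N`, keeps C6 and C8, now joined by a double bond, with a further double bond from C8 to the nitrogen; the amino group and the other methyl group stay on C6.

Written out as bond changes, this is one bond formed and two broken: C3-C7 forms, C6-C7 breaks and C3-C8 breaks. C6-C8 rises to a double bond. All of this happens in one reaction step, and at the transition state the reacting atoms C3, C7, C6 and C8 form a ring of four atoms.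

The drawing settles none of what comes next. Where on the path does the transition state lie? How high does it stand? Do the bonds change together or one after the other, and does the loss of C6-C7 keep pace with the two changes at C3?

Two conventions are needed to follow the atoms. For the bonds, by bond order is meant the Wiberg bond order in the IAO basis, by charge the IAO charge. For the energies, what follows is electronic energy at B3LYP-D3(BJ)/def2-SVP in the gas phase wherever nothing else is named, with each barrier counted from the minimum at the reactant end of the path.

The methyl carbon C3 is the atom to watch, with one distance to C7 and one to C8, and C6-C7 stands beside them as the third bond to read. At 25% of the stretch of the path in which the bonds change the electronic energy at B3LYP-D3(BJ)/def2-SVP in the gas phase is 80.4 kcal/mol above the minimum at the reactant end of the path, with C3-C7 at 2.12 Å (bond order 0.20), C6-C7 at 1.55 Å (0.86), C3-C8 at 2.13 Å (0.59).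

The eye moves on to the saddle point itself, and to its place on the path. The transition state lies at 43% of the stretch of the path in which the bonds change, and judged by how far the bond changes have come, the transition state is central. The climb to it comes out as a 96.1 kcal/mol barrier in electronic energy above the minimum at the reactant end of the path at B3LYP-D3(BJ)/def2-SVP in the gas phase. Beside it stands a 96.7 kcal/mol barrier in electronic energy above the minimum at the reactant end of the path at ωB97M-V/def2-TZVP//B3LYP-D3(BJ)/def2-SVP in the gas phase.

The question of sequence centres on the carboxyl carbon, which must take up C3 and part from C6. Along the path C3-C7 changes before C6-C7, and along the path C3-C8 changes before C6-C7. Taken on its own, C6-C7 is half changed at 76% of the stretch of the path in which the bonds change. Over the stretch as a whole, along the path the bonds change in one stage.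

What remains to look at is C6-C7, the bond that holds the carboxyl carbon on C6, together with the methyl carbon in its new place on C7. At 100% of the stretch of the path in which the bonds change the electronic energy at B3LYP-D3(BJ)/def2-SVP in the gas phase is 50.2 kcal/mol above the minimum at the reactant end of the path, with C3-C7 at 1.51 Å (bond order 0.98), C6-C7 at 2.27 Å (0.13), C3-C8 at 2.76 Å (0.01). At 100% of that stretch the path is not yet at its end: the energy there lies 25.4 kcal/mol above the minimum at the product end of the path. The calculation gives a reaction energy of 24.8 kcal/mol in electronic energy between the minima at the two ends of the path at B3LYP-D3(BJ)/def2-SVP in the gas phase.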